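Look at the two sides of this step as drawn: `N#C/[CH:8]=[CH:5]/C(F)(F)F.FC(F)(F)[C:2](=[O:10])[O:9][OH:7]>>N#C[C@@H:8]1[C@@H:5](C(F)(F)F)[O:7]1.FC(F)(F)[C:2]([OH:10])=[O:9]`. What sits on the reacting carbons? C8 carries a cyano group and one hydrogen, C5 carries a trifluoromethyl group and one hydrogen, and a double bond joins C8 to C5. What sits next to the reacting oxygens? In the peracid, trifluoroperacetic acid, C2 bears a trifluoromethyl group and a doubly bonded O10, and a chain runs from C2 through O9 and O7 to H7.

The step drawn here, read from left to right, is an epoxidation of an alkene by a peracid (the Prilezhaev reaction).

What do you find on the right-hand side? One product is an epoxide, a three-membered ring. That ring holds C8, C5 and O7, and both of its carbons are drawn with a defined configuration. The other product is trifluoroacetic acid, in which the former H7 sits on O10 and O9 is doubly bonded to C2. Each side holds two neutral molecules, and no atom carries a formal charge as drawn.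

Which bonds are new? C8-O7 and C5-O7 form, and H7-O10 forms. Which bonds are gone? O7-O9 breaks and O7-H7 breaks. You can read this atom by atom: O7 passes from O9 to the two alkene carbons, and H7 passes from O7 to O10. What about the bonds that stay but change as drawn? C8-C5 drops to a single bond, C2-O10 drops to a single bond, and O9-C2 rises to a double bond.

A reaction energy is the difference between the separate, relaxed molecules of the two sides; the comparison is of electronic energies in the gas phase; both levels are run on one set of geometries, from B3LYP-D3(BJ)/def2-SVP. This step's reaction energy is -51.6 kcal/mol at M06-2X/def2-TZVP and -48.4 kcal/mol at ωB97M-V/def2-TZVP; the shift is +3.2 kcal/mol. Among the 503 steps counted for this class, the shift has a median of +3.1 kcal/mol, eight of ten from +2.5 kcal/mol to +3.8 kcal/mol; among those counted, this step lies inside that span. Given a further step of the class, the class's rule gives its reaction energy at ωB97M-V/def2-TZVP as the one at M06-2X/def2-TZVP plus 3.1 kcal/mol, allowing 0.7 kcal/mol, as far as that span reaches from the median; it is the shift's spread that the margin measures: how near either level comes to the true value is another matter. For this step the rule yields -51.6 kcal/mol plus 3.1 kcal/mol, that is -48.5 kcal/mol, against -48.4 kcal/mol at ωB97M-V/def2-TZVP; the difference, 0.1 kcal/mol, is inside the margin.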